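Groups first, read off the drawing: `[CH2:5]=[N+:2]=[N-:4].CC(=O)N(C)[C:3](C)=[CH2:1]>>CC(=O)N(C)[C@@:3]1(C)[N:4]=[N:2][CH2:5][CH2:1]1`. As drawn, from left to right, this step is a 1,3-dipolar cycloaddition of a diazo compound to an alkene. The diazo compound is diazomethane: C5 carries two hydrogens, N2 stands in the middle of the chain with the formal plus charge, and N4 at the end has the formal minus charge. The alkene has two different ends. C1 is a plain methylene end with two hydrogens. C3 carries no hydrogen: it bears a methyl group and an amide nitrogen, and that nitrogen in turn carries a methyl group and an acetyl group. The amide nitrogen therefore sits directly on a reacting atom, and the acetyl carbon is two bonds from C3.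

The pairing of ends is fixed by the labels: C5 meets the methylene end C1, and N4 meets the substituted carbon C3. Two bonds form in this step: C5-C1 joins carbon to carbon, and N4-C3 joins nitrogen to carbon. C5-N2 drops to a single bond, and C1-C3 drops to a single bond. No hydrogen moves, and the acetyl group and both methyl groups stay as drawn. At the saddle point the reacting atoms form a ring of five atoms.

New in the product is a neutral ring of five atoms, with two neighbouring nitrogens joined by a double bond and the formal charges gone. C3 now bears N4, C1, the methyl group and the amide nitrogen, and is a stereocentre, drawn with one configuration. N2 bears C5 and N4 alone.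

On geometries from B3LYP-D3(BJ)/def2-SVP throughout: electronic energies in the gas phase, with barriers from the separated molecules. Between B3LYP-D3(BJ)/def2-SVP and B3LYP-D3(BJ)/def2-TZVP this step's barrier moves by +3.0 kcal/mol: from 14.0 kcal/mol to 17.0 kcal/mol. The 633 steps of its class computed alike show +2.9 kcal/mol in the median for that change, eight of ten between +2.1 kcal/mol and +4.3 kcal/mol: this step lies inside that span. Add the class's median to a barrier at B3LYP-D3(BJ)/def2-SVP: in eight of ten or more of these steps the sum lay within 1.4 kcal/mol of the barrier at B3LYP-D3(BJ)/def2-TZVP; on a next step of the class allow for as much. Tried on this step: 16.9 kcal/mol expected, 17.0 kcal/mol found at B3LYP-D3(BJ)/def2-TZVP: off by 0.1 kcal/mol, inside the allowance.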